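The 2-furyl member is `O=[C:5]1[C@H:11]2[CH:3]=[C:9](C(F)(F)F)[C@@H:8]([O:6]1)[C:2](c1ccco1)=[CH:4]2>>O=[C:5]=[O:6].FC(F)(F)[c:9]1[cH:3][cH:11][cH:4][c:2](-c2ccco2)[cH:8]1` and the 2-pyridyl member is `O=[C:5]1[C@H:11]2[CH:3]=[C:9](C(F)(F)F)[C@@H:8]([O:6]1)[C:2](c1ccccn1)=[CH:4]2>>O=[C:5]=[O:6].FC(F)(F)[c:9]1[cH:3][cH:11][cH:4][c:2](-c2ccccn2)[cH:8]1`. The pair shown is made of two reactions of a single class: from left to right as drawn, a retro-Diels-Alder loss of carbon dioxide from the bicyclic adduct of a 2-pyrone and an alkyne each time.

The two reactions differ in one group, the one on C2: a five-membered ring with one oxygen atom in the 2-furyl member, a six-membered ring with one nitrogen atom in the 2-pyridyl member, each bound through the ring carbon next to that heteroatom. The left-hand side of each reaction is one bicyclic molecule. Its bridgehead atoms C11 and C8 are joined by three bridges: one through C3 and C9, with a double bond C3-C9 and a trifluoromethyl group on C9; one through C4 and C2, with a double bond C4-C2; and the lactone bridge through C5 and O6, where C5 also carries a carbonyl oxygen. The right-hand side is two separate molecules: carbon dioxide, built from C5, O6 and that carbonyl oxygen, and a benzene ring of C2, C4, C11, C3, C9 and C8. C11-C5 breaks and C8-O6 breaks. C5-O6 rises to a double bond. C11-C3, C11-C4, C9-C8, C8-C2, C3-C9 and C4-C2 are bonds of the benzene ring on the right. On the left, the varied group stands on C2, bonded directly to C8, the atom at which C8-O6 breaks, and C4 separates C2 from C11. On the right, it stands on the benzene ring at C2, next to C8.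

Only the kind of energy changes; level and medium stay B3LYP-D3(BJ)/def2-SVP and the gas phase; reactants and products keep the structures optimised at B3LYP-D3(BJ)/def2-SVP, where their harmonic frequencies are computed as well; a difference of 1.0 kcal/mol or less is too close to call; above that, the lower reaction energy is the more negative or less positive one; either member's reaction energy is a difference between the separate, relaxed molecules of the two sides: right-hand side less left-hand side; each free energy is that of ideal gases at 1 atm and 298.15 K; both reactions split one molecule into two; the entropy gained with the new free motion enters only the free energy, with a minus sign. For the reaction energy in electronic energy the calculation returns -47.2 kcal/mol for the 2-furyl member and -45.8 kcal/mol for the 2-pyridyl member: a difference of 1.4 kcal/mol, and the 2-furyl member lies lower. In free energy the 2-furyl member shows a reaction energy of -61.1 kcal/mol, the 2-pyridyl member one of -60.0 kcal/mol: the 2-furyl member is lower in reaction energy by 1.1 kcal/mol. Run the 2-pyridyl member's reaction forwards and the 2-furyl member's backwards, on paper: the energy of that exchange is the 2-pyridyl member's reaction energy less the 2-furyl member's. On going from electronic energy to free energy the reaction energy of the 2-furyl member shifts by -13.9 kcal/mol, the one of the 2-pyridyl member by -14.2 kcal/mol; with its sign, the difference is +1.4 kcal/mol before and +1.1 kcal/mol after the change, 0.3 kcal/mol apart. For 326 pairs from 245 reactions of the class, this change of the kind of energy shifts a reaction energy by 13.4 kcal/mol and the difference within a pair by 0.4 kcal/mol, median sizes; in eight pairs out of ten the difference changes by at most 0.8 kcal/mol; a lower member is named in electronic energy in 247 pairs; in free energy that member stays lower in 213, gives way in none, and the call is too close in 34; this pair is part of that count. If the pair is a new one of this class, estimate the difference in free energy by the one in electronic energy; eight times out of ten the two lie within 0.8 kcal/mol; in 213 of the 247 ranked pairs the lower member stays the same; single reaction energies are shifted at least twice as much, 13.4 kcal/mol against 0.4 kcal/mol in the median; agreement between the two settings is counted; the accuracy of the harmonic treatment is a separate matter. Held against that rule, this pair's difference changes by 0.3 kcal/mol, within the rule's 0.8 kcal/mol; the 2-furyl member stays the lower member, in electronic energy and in free energy.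

How often such an estimate holds was counted on some computed cases of the class; for further cases it may hold less often.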